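I look first at the groups next to the metal. `[RhH:4]<-1(<-[C-]#[O+])(<-[P](C(C)(C)C)(C(C)(C)C)C(C)(C)C)(<-[C-:3]#[O+])<-[CH2:1]=[CH:5]1CN([C@@H]1c2c(cccc2)CCC1)[C@H]1CC(=O)c2c1cccc2>>[Rh:4]([C@H:5]([CH3:1])CN([C@@H]1c2c(cccc2)C(C1)=O)[C@H]1CCCc2c1cccc2)(<-[C-]#[O+])(<-[C-:3]#[O+])<-[P](C(C)(C)C)(C(C)(C)C)C(C)(C)C` At the start Rh4 holds tri-tert-butylphosphine and two carbon monoxide ligands. Rh4 also holds H4 and, side-on, the alkene C1-C5. C5 carries a methylene, then a nitrogen with benzo-fused rings, one of them a ketone. The step is a hydride shift from rhodium to the end carbon of a bound alkene. By the drawing, C1-H4 forms, and Rh4-H4 and Rh4-C1 break. The energies and geometries were obtained with OrbMol v2, which is a neural network potential.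

The forecaster was given a note on the starting form, the drawing and the kind of step, and no number. It pictured an electron-rich metal holding its alkene well, but out of line with the metal-hydrogen bond, and it reasoned that the alkene had to rotate, with H4 bending toward C1, before any transfer. That rotation, it judged, would cost bonding and push the substituent on C5 toward the tert-butyl groups of the phosphine, leaving much of the barrier in reorganisation rather than in bond breaking. It took delivery of the hydride to the end carbon as electronically easy and pictured a tight saddle, slightly early to central, with the hydrogen still bridged to the metal, the metal-hydrogen bond only a little stretched and the new carbon-hydrogen bond still long. Placing the metal on the substituted carbon crowded that saddle against the phosphine, which pushed its barrier above the one for the linear route. For the product, a crowded secondary alkyl with lower coordination, it weighed the lost alkene contact and metal-hydrogen bond against the new carbon-hydrogen and metal-carbon bonds, and it settled on mild exothermicity.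

Now I turn to the calculation. The alkene starts turned across the bond from Rh4 to H4 and must line up on the way. Rh4-H4 is 1.54 Å in the starting form and 1.61 Å at the top of the barrier. For Rh4-H4 in the transition structure the forecast was 1.63 Å, 0.02 Å too long. At the top of the barrier C1-H4 is 1.57 Å, in the final form 1.09 Å. The guess for C1-H4 at the transition state, 1.72 Å, ended up 0.15 Å too long. Rh4-C1 is 2.25 Å at the top of the barrier. Rh4-C5 is 2.13 Å at the top of the barrier. At the top of the barrier C5-C1 is 1.43 Å; it is 1.39 Å in the starting form and 1.53 Å in the final form. Rh4-C3 runs from 1.92 Å in the starting form to 1.95 Å at the top of the barrier. The angle C5-Rh4-H4 measures 74° at the top of the barrier, and the angle Rh4-H4-C1 is 90° at the top of the barrier.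

OrbMol v2 approximates ωB97M-V/def2-TZVPD, and a small network taught at this level on similar steps corrected its electronic energies. Next I read the energies. Numbers mean gas-phase electronic energy, measured from the first minimum. I get a barrier of 15.0 kcal/mol. The barrier is that of one starting conformer. On the barrier the forecaster said 13.0 kcal/mol, which is 2.0 kcal/mol too low. Counted from the start, the final form is 2.3 kcal/mol lower. That leaves 17.3 kcal/mol for the reverse step. The forecast of -3.0 kcal/mol for the end minus the start proved 0.7 kcal/mol too low. I keep the limits in view. The electronic energies include no zero-point energy, and a hydrogen moves in this step. Forms with the ligands rearranged were not computed.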